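Which bonds have to be made and broken in `[CH:1]#[N+:3][O-:9].C[C:8](c1ccc(OC(F)(F)F)cc1)=[S:2]>>C[C@@:8]1(c2ccc(OC(F)(F)F)cc2)[O:9][N:3]=[CH:1][S:2]1`? Two new bonds are needed: C1-S2 joins the carbon of the first partner to the sulfur of the second, and O9-C8 joins its oxygen to the thiocarbonyl carbon. S2-C8 drops to a single bond. C1-N3, drawn triple on the left, is drawn double on the right. No bond breaks outright. C8 keeps its methyl group and its aryl ring, which bears the trifluoromethoxy group. The product ring has five atoms: C8, O9, N3, C1 and S2.

As drawn, from left to right, this step is a 1,3-dipolar cycloaddition of a nitrile oxide to a thiocarbonyl group.

So how high is the barrier of this step? Which kind of energy do you quote it in? And from which zero do you count it?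

The level is ωB97M-V/def2-TZVP//B3LYP-D3(BJ)/def2-SVP in the gas phase and the energies are given in electronic energy, unless something else is named; a barrier is counted from the separated molecules. On that convention the saddle point stands at a 6.6 kcal/mol barrier in electronic energy above the separated molecules at ωB97M-V/def2-TZVP//B3LYP-D3(BJ)/def2-SVP in the gas phase.

Now walk through the kinds of energy. What does zero-point energy do? The calculation places the saddle point at a 7.5 kcal/mol barrier in electronic energy with zero-point energy above the separated molecules at ωB97M-V/def2-TZVP//B3LYP-D3(BJ)/def2-SVP in the gas phase. And enthalpy? Here you read a 6.9 kcal/mol barrier in enthalpy above the separated molecules at ωB97M-V/def2-TZVP//B3LYP-D3(BJ)/def2-SVP in the gas phase. Next comes free energy, with an 18.3 kcal/mol barrier in free energy (harmonic, 1 atm) above the separated molecules at ωB97M-V/def2-TZVP//B3LYP-D3(BJ)/def2-SVP in the gas phase. Change the treatment of the low modes and you have a 19.0 kcal/mol barrier in free energy (low modes after Grimme, 1 atm) above the separated molecules at ωB97M-V/def2-TZVP//B3LYP-D3(BJ)/def2-SVP in the gas phase.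

The standard state of a free energy for dissolved molecules is the fixed concentration to which every species is referred. On that footing the harmonic treatment gives a 16.4 kcal/mol barrier in free energy (harmonic, 1 M) above the separated molecules at ωB97M-V/def2-TZVP//B3LYP-D3(BJ)/def2-SVP in the gas phase, and the Grimme treatment gives a 17.1 kcal/mol barrier in free energy (low modes after Grimme, 1 M) above the separated molecules at ωB97M-V/def2-TZVP//B3LYP-D3(BJ)/def2-SVP in the gas phase.

Where else can you start the count? The two partners also form a complex at the reactant end of the path, and that minimum is a zero of its own. Taken from there, the saddle point stands at an 11.7 kcal/mol barrier in electronic energy above the complex of the two partners at ωB97M-V/def2-TZVP//B3LYP-D3(BJ)/def2-SVP in the gas phase. The same zero yields a 14.0 kcal/mol barrier in free energy (harmonic, 1 atm) above the complex of the two partners at ωB97M-V/def2-TZVP//B3LYP-D3(BJ)/def2-SVP in the gas phase.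

How far apart do the two zeros lie? Counted from the complex of the two partners the barrier in electronic energy at B3LYP-D3(BJ)/def2-SVP in the gas phase is 6.9 kcal/mol higher than counted from the separated molecules. The depth of the complex is no sharp number here: in a double-zeta basis close partners borrow each other's basis functions, and that lowers both the complex and the transition state by a few kcal/mol against the separated molecules.

Where does the step lead? The step has a -39.8 kcal/mol reaction energy in electronic energy between the minima at the two ends of the path at ωB97M-V/def2-TZVP//B3LYP-D3(BJ)/def2-SVP in the gas phase. The path has a -29.7 kcal/mol reaction energy in electronic energy between the minima at the two ends of the path at B3LYP-D3(BJ)/def2-SVP in the gas phase.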